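`C/[N+:5]([O-:8])=[CH:6]/c1ccccc1Cl.FC(F)(F)[C:3]#[CH:2]`

On N5 sits a methyl group, and N5 carries the formal positive charge; O8, bound to the same nitrogen, carries the formal negative charge. C6, double-bonded to N5, bears one hydrogen and a phenyl ring with a chlorine on the ring carbon next to the point of attachment. This molecule is `C/[N+:5]([O-:8])=[CH:6]/c1ccccc1Cl`, neutral overall, with the three atoms O8, N5 and C6 in a row at its reacting end. The other reactant, `FC(F)(F)[C:3]#[CH:2]`, is a chain of three carbons with a terminal triple bond: C2 bears a hydrogen, and C3 bears a trifluoromethyl group. The whole reaction is drawn as `C/[N+:5]([O-:8])=[CH:6]/c1ccccc1Cl.FC(F)(F)[C:3]#[CH:2]>>C[N:5]1[O:8][C:3](C(F)(F)F)=[CH:2][C@H:6]1c1ccccc1Cl`. The two ends of the three-atom row attach to the two ends of the triple bond. C6-C2 forms between the carbon with the chlorinated ring and the carbon with the hydrogen, and O8-C3 forms between the oxygen and the carbon with the trifluoromethyl group. C6-N5 drops to a single bond, and C2-C3 drops to a double bond. The product, `C[N:5]1[O:8][C:3](C(F)(F)F)=[CH:2][C@H:6]1c1ccccc1Cl`, is a neutral molecule built on a five-membered ring, and its drawing has no formal charges. Going round this ring, the atoms run N5, O8, C3, C2, C6 and back to N5. The methyl group stays on N5. The trifluoromethyl group ends up on the ring carbon C3, next to the ring oxygen, and C2 keeps its hydrogen. C6 keeps its hydrogen and the chlorinated phenyl ring; it stands between N5 and C2 and is drawn as a stereocentre with one defined configuration.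

34 reactions that we have computed ourselves make up a card of this reaction's class: each, as drawn, a 1,3-dipolar cycloaddition of a nitrone to an alkyne, each with a path that joins its two ends; all of them vary in the group on the nitrone's carbon and in the group on the triple bond. At ωB97M-V/def2-TZVP//B3LYP-D3(BJ)/def2-SVP in the gas phase, all energies are electronic; a barrier counts from the separated molecules. From 8.3 kcal/mol to 14.9 kcal/mol run the middle eight tenths of the card's barriers; the median of all is 10.7 kcal/mol. Tried on its own members, each left out in turn, the median of the others misses the calculated barrier by 1.8 kcal/mol on the mean; 65% of these estimates lie within two kcal/mol. The card's estimate for this reaction, made without it, comes to 10.7 kcal/mol. Computed for this reaction itself, the barrier is 9.7 kcal/mol. Against the card's middle eight tenths this barrier lies inside the span. The estimate came out 1.0 kcal/mol too high, a miss smaller than the card's mean error of 1.8 kcal/mol. At the saddle point, for C6-C2 the card's middle eight tenths run from 2.05 Å to 2.23 Å, the card's estimate is 2.17 Å, the calculated length 2.21 Å; for O8-C3 the card's middle eight tenths run from 2.03 Å to 2.27 Å, the card's estimate is 2.11 Å, the calculated length 2.04 Å. By how far its bonds have changed, this is an early transition state.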